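We start with the frontier orbitals of the two molecules on the board, and the reaction we have in front of us is `CC(=O)[CH:2]=[N+:7]=[N-:4].COC(=O)C[C:3]#[C:1]C>>COC(=O)C[C:3]1=[C:1](C)[N:4]=[N:7][C@@H:2]1C(C)=O`. Partner A is `CC(=O)[CH:2]=[N+:7]=[N-:4]`, which bears C2, N4 and N7, and partner B is `C[C:1]#[C:3]CC(=O)OC`, which bears C1 and C3. Partner A brings the HOMO of partner A at -6.9 eV at B3LYP-D3(BJ)/def2-SVP and the LUMO of partner A at -2.2 eV at B3LYP-D3(BJ)/def2-SVP. Partner B brings the HOMO of partner B at -6.9 eV at B3LYP-D3(BJ)/def2-SVP and the LUMO of partner B at 0.2 eV at B3LYP-D3(BJ)/def2-SVP. Which pairing of filled and empty orbitals lies closer? Crossing over between the two molecules, the gap from the HOMO of partner B to the LUMO of partner A at B3LYP-D3(BJ)/def2-SVP, 4.8 eV, is smaller than the gap from the HOMO of partner A to the LUMO of partner B at B3LYP-D3(BJ)/def2-SVP, 7.1 eV.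

Now let us read the structures. The step drawn here, read from left to right, is a 1,3-dipolar cycloaddition of a diazo compound to an alkyne. Partner A carries the chain C2, N7, N4, with an acetyl group and a hydrogen on C2. Partner B has its triple bond between C3 and C1, a methyl group on C1, and on C3 a methylene that carries the methyl ester group. Two bonds form, C2-C3 and N4-C1, and a ring of five atoms closes. In the drawing, C2-N7 drops to a single bond and C3-C1 drops to a double bond.

That leaves us with some open questions. How long are the new bonds at the saddle point? How far has each come? Where does the saddle point lie between the two ends? The optimised structure has a single imaginary frequency of 462i cm-1, and its geometry shows 2.25 Å for C2-C3 and 2.23 Å for N4-C1 at the transition state. For comparison, the closed ring has C2-C3 measuring 1.49 Å at the product end of the path and N4-C1 measuring 1.43 Å.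

To talk about progress we need a convention: bond orders are Wiberg bond orders in the IAO basis and charges are IAO charges, at B3LYP-D3(BJ)/def2-SVP. The bond order of C2-C3 at the transition state, 0.29, and that of N4-C1, 0.29, are about the same, and the two forming bonds have made 28% of their change in bond order on average at the transition state. The bonds already present stand at a bond order of 1.25 for C2-N7, a bond order of 2.46 for C3-C1 and a bond order of 2.27 for N7-N4. What happens to the charge on the carbon end of partner A? We find C2 with a charge of -0.26 e at the reactant end of the path and then C2 with a charge of -0.17 e at the transition state. On partner B, the atom facing it is C3, with C3 with a charge of -0.06 e at the reactant end of the path and then C3 with a charge of -0.07 e at the transition state. So where are we on the path? This is an early transition state, and the path has a single stage.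

Now we can turn to energies. What follows is electronic energy at M06-2X/def2-TZVP on geometries from B3LYP-D3(BJ)/def2-SVP in the gas phase, with each barrier counted from the separated molecules, wherever nothing else is named. What does it cost to bend each partner into shape? Here the electronic distortion energy of partner B at B3LYP-D3(BJ)/def2-SVP in the gas phase, 13.0 kcal/mol, is smaller than that of partner A, 22.0 kcal/mol. Once bent, the two meet with an electronic interaction energy of -22.8 kcal/mol between the two distorted partners at the transition state at B3LYP-D3(BJ)/def2-SVP in the gas phase.

How high is the climb, then? Level after level on the same structures (the saddle point and the minima on both sides, from B3LYP-D3(BJ)/def2-SVP), the barrier in electronic energy above the separated molecules in the gas phase reads 12.1 kcal/mol at B3LYP-D3(BJ)/def2-SVP, 16.8 kcal/mol at M06-2X/6-311+G(d,p), 11.9 kcal/mol at PBE0-D3(BJ)/def2-SVP, 17.2 kcal/mol at ωB97M-V/def2-TZVP and 19.4 kcal/mol at M06-2X/def2-TZVP. And where does the step end? The closed ring lies at a reaction energy of -46.7 kcal/mol at M06-2X/def2-TZVP//B3LYP-D3(BJ)/def2-SVP in the gas phase, in electronic energy, between the separate, relaxed molecules of the two sides.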